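`O=C1CC[N+:9](=[CH2:6])[N-:1]1.CC(C)[C:2]#[CH:7]`

One partner is a five-membered ring with two adjacent nitrogen atoms. N9 carries the formal positive charge and holds C6, a methylene carbon outside the ring, by a double bond. N1 carries the formal negative charge and is bonded to the carbon of the ring's carbonyl group. Two methylene carbons complete the ring, running from N9 to that carbonyl carbon. On C6 there are two hydrogens and no other group.

The other partner is an alkyne with a triple bond between C2 and C7. C7 bears one hydrogen, and C2 bears an isopropyl group, which sits directly on the reacting carbon.

The step as drawn is `O=C1CC[N+:9](=[CH2:6])[N-:1]1.CC(C)[C:2]#[CH:7]>>CC(C)[C:2]1=[CH:7][CH2:6][N:9]2CCC(=O)[N:1]21`.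

As drawn, from left to right, this step is a 1,3-dipolar cycloaddition of an azomethine imine to an alkyne.

Two bonds form: C6-C7 and N1-C2. Four atoms carry them: C6, the methylene carbon, meets C7, the alkyne carbon with the hydrogen, and N1, the nitrogen with the negative charge, meets C2, the carbon with the isopropyl group. C6-N9 drops to a single bond, and C7-C2 is drawn as a double bond on the product side. The product holds two five-membered rings that share both nitrogen atoms.

Next comes the path, from the reactant end onward. The level is B3LYP-D3(BJ)/def2-SVP in the gas phase, the energies are given in electronic energy and a barrier is counted from the complex of the two partners, unless something else is named. The charges are IAO charges and the bond orders are of Wiberg's kind, in the IAO basis.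

Look at the atoms that are to join, C6 with C7 and N1 with C2. 25% into the stretch of the path in which the bonds change, the electronic energy at B3LYP-D3(BJ)/def2-SVP in the gas phase stands at 11.3 kcal/mol above the complex of the two partners; C6-C7 is 2.27 Å long (bond order 0.24), N1-C2 is 2.49 Å long (0.14).

Where does the transition state lie? The transition state is reached at 32% of the stretch of the path in which the bonds change. Judged by how far the bond changes have come at the transition state, 27% on average (under 40% early, over 60% late), the transition state is early; the per cent of the stretch says where it lies on the way, which is another measure.

How high does that point stand? The climb to it comes to a 12.1 kcal/mol barrier in electronic energy above the complex of the two partners at B3LYP-D3(BJ)/def2-SVP in the gas phase. Beside it stands a 15.3 kcal/mol barrier in electronic energy above the complex of the two partners at ωB97M-V/def2-TZVP//B3LYP-D3(BJ)/def2-SVP in the gas phase.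

Do C6-C7 and N1-C2 change together or one after the other? Along the path C6-C7 changes before N1-C2. C6-C7 reaches half of its change at 40% of the stretch of the path in which the bonds change, and N1-C2 reaches half of its change at 63% of that stretch. Along the path the bonds change in one stage.

Now look again at C6-C7 and N1-C2, the two bonds that form. 74% into the stretch of the path in which the bonds change, the electronic energy at B3LYP-D3(BJ)/def2-SVP in the gas phase stands at 15.3 kcal/mol below the complex of the two partners; C6-C7 is 1.57 Å long (bond order 0.95), N1-C2 is 1.92 Å long (0.68).

At 74% of that stretch the path is not yet at its end: the energy there lies 38.4 kcal/mol above the minimum at the product end of the path. The whole step carries a -53.7 kcal/mol reaction energy in electronic energy between the minima at the two ends of the path at B3LYP-D3(BJ)/def2-SVP in the gas phase.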